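Take the structures as they are drawn, and look at what sits on and next to the reacting atoms: `C1CC1/[CH:6]=[CH:1]/COC/[CH:2]=[CH:4]/[CH:8]=[CH2:7]>>C1CC1[C@H:6]1[CH2:7][CH:8]=[CH:4][C@H:2]2COC[C@@H:1]21`. The step drawn here, read from left to right, is an intramolecular Diels-Alder reaction.

Where is the diene in the reactant? It is the open chain C2, C4, C8, C7, with one double bond between C2 and C4 and another between C8 and C7. C7 is a methylene end, and C4 and C8 each carry one hydrogen. And the dienophile? That is the double bond between C6 and C1. What sits on C6? You find a cyclopropyl group and one hydrogen. C1 and C2 each bear a methylene group, and these two methylene groups share one ether oxygen, so a tether of three atoms links dienophile and diene within the one molecule.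

What do you see on the product side? The product is a bicycle: a six-membered carbon ring with one double bond, fused to a five-membered ring that holds the oxygen. Which bonds are new? C7-C6 forms, and C2-C1 forms as the bond shared by the two rings. C6-C1 drops to a single bond. C7-C8 drops to a single bond, and C4-C2 drops to a single bond. C8-C4 rises to a double bond. The cyclopropyl group now sits on a ring carbon, C6, whose neighbours in the ring are C7 and C1.

All energies are electronic energies in the gas phase; reaction energies are differences between the reactant and the product, each at its lowest located minimum; both levels are run on one set of geometries, from B3LYP-D3(BJ)/def2-SVP. This step's reaction energy reads -32.0 kcal/mol at B3LYP-D3(BJ)/def2-SVP and -35.7 kcal/mol at ωB97M-V/def2-TZVP: the reaction energy shifts by -3.7 kcal/mol. In this class, with 360 steps counted, the shift has a median of -3.7 kcal/mol, eight of ten from -4.9 kcal/mol to -2.0 kcal/mol; this step, one of those counted, lies inside that span. For a further step in this class, the reaction energy at ωB97M-V/def2-TZVP is estimated as the one at B3LYP-D3(BJ)/def2-SVP less 3.7 kcal/mol, usually to within 1.7 kcal/mol (how far the span above reaches from its median); the margin tells how well the one level can stand in for the other in this class, not how accurate either is. Worked on this step, -32.0 kcal/mol less 3.7 kcal/mol makes -35.7 kcal/mol: the value at ωB97M-V/def2-TZVP, to the tenth.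

How often such an estimate holds was counted on some computed cases of the class; for further cases it may hold less often.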